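`c1ccc(Cc2cc[c:6]([N+:7]#[C-:2])cc2)cc1`

Which bonds are made and which are broken at the labelled atoms C6, C2 and N7 in `c1ccc(Cc2cc[c:6]([N+:7]#[C-:2])cc2)cc1>>c1ccc(Cc2cc[c:6]([C:2]#[N:7])cc2)cc1`? The step drawn here, read from left to right, is a rearrangement of an isocyanide to a nitrile. The bond to be made is C6-C2, and the bond to be broken is C6-N7. Both changes fall on one ring carbon, C6. The reactant, `[C-:2]#[N+:7][c:6]1ccc(Cc2ccccc2)cc1`, is a diphenylmethane, two benzene rings joined by a methylene bridge. One of these rings carries an isocyano group at C6, para to the bridge. That group is bound to the ring through its nitrogen, N7, and its carbon, C2, is the terminal atom. As drawn, N7 bears a formal positive charge and C2 a formal negative charge, so the molecule is neutral overall. The product, `[N:7]#[C:2][c:6]1ccc(Cc2ccccc2)cc1`, is a benzonitrile with a benzyl group para to its cyano group. Here the group is bound to the ring through C2, and N7 is the terminal atom. Neither C2 nor N7 bears a formal charge in the product. Read outward from the ring, the sequence of atoms is C6, N7, C2 on the left of the arrow and C6, C2, N7 on the right. Reactant and product are isomers: one molecule stands on each side, and no atom enters or leaves. Both reaction energies are taken between the reactant and the product, each at its lowest located minimum, the reactant side's energy being taken off the product side's; everything here is at B3LYP-D3(BJ)/def2-SVP in the gas phase, the geometries and harmonic frequencies too; throughout this class one molecule becomes another; free energies are for ideal gases at 298.15 K, each species at 1 atm. This step's reaction energy is -19.4 kcal/mol in electronic energy and -19.2 kcal/mol in free energy: a correction of +0.2 kcal/mol. This correction is made of +0.3 kcal/mol in zero-point energy and thermal enthalpy and -0.1 kcal/mol in the entropy term. Over 14,077 computed steps of every class in which one molecule becomes another (up to 26 non-hydrogen atoms), the correction has a median of 0.0 kcal/mol, and four in five lie between -1.7 kcal/mol and +2.8 kcal/mol; a step of an unknown class can go by its electronic reaction energy alone, give or take 2.8 kcal/mol. Set apart as this class, 192 counted steps show a median correction of +0.4 kcal/mol, with +0.1 kcal/mol to +0.5 kcal/mol for four in five; the step told here stands inside that range. On a further step of the class the estimate of the reaction energy in free energy is its electronic reaction energy plus 0.4 kcal/mol, give or take 0.3 kcal/mol (how far that range reaches from its median); it is the correction's spread that the margin measures: how accurate the reaction energy is at this level is another matter. Here the rule by the count of molecules leaves -19.4 kcal/mol as it stands, and the calculation gives -19.2 kcal/mol: a gap of 0.2 kcal/mol, inside that rule's margin of 2.8 kcal/mol. With the class's median instead, -19.4 kcal/mol plus 0.4 kcal/mol makes -19.0 kcal/mol, 0.2 kcal/mol away from the computed -19.2 kcal/mol, inside the class's margin of 0.3 kcal/mol; here the two rules come equally near.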